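The step as drawn: `CC[N:3](Cc1cn2cccc(C)c2n1)Cc1nc2ccccc2c(=O)[nH]1.C=C[CH2:2][Br:7]>>C=C[CH2:2][N@@+:3](CC)(Cc1cn2cccc(C)c2n1)Cc1nc2ccccc2c(=O)[nH]1.[Br-:7]`. On the left, N3 carries an ethyl group and two methylene arms. Each arm ends in a fused ring system, and one of those ring systems holds a carbonyl group. C2 is a methylene carbon with Br7 on it and a vinyl group next to it. On the right, N3 has four carbon groups and a positive charge, and bromide stands alone. N3-C2 forms and C2-Br7 breaks. What happens here is a substitution of halide by a tertiary amine.

What I want to know is how high the barrier is. But which kind of energy does that mean, and counted from what?

In what comes, the measure is gas-phase electronic energy, from the separated molecules, save where noted. OrbMol v2 (a neural network potential) produced energies and structures. On those terms the saddle point carries a 22.0 kcal/mol barrier, in electronic energy, above the separated molecules. The path was traced from one starting conformer.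

The next kind of energy on hand is free energy, with its low modes treated after Grimme. In that treatment each vibration's entropy lies between that of a harmonic oscillator and that of a free rotor, the softer vibrations lying closer to the rotor, while zero-point energy and enthalpy remain harmonic. Treated this way, the saddle point carries a 37.2 kcal/mol barrier, in free energy (298 K, 1 atm, low modes after Grimme), above the separated molecules. Put as a shift, the barrier counted from the separated molecules climbs by 15.2 kcal/mol once free energy replaces electronic energy.

Now the zero. What if the count begins with the two partners together, and with neither kept apart from the other? The saddle point then carries a 31.3 kcal/mol barrier, in electronic energy, above the complex of the two partners. Set beside the opening figure, from the two partners' complex the electronic barrier is 9.3 kcal/mol higher than from the isolated molecules. The matching free-energy figure is a 32.9 kcal/mol barrier, in free energy, above the two partners' complex. The potential imitates ωB97M-V in def2-TZVPD.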